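`Br[C:9]#[N+:5][O-:7].C[C:3](C)=[N:2]CC#N>>C[C:3]1(C)[O:7][N:5]=[C:9](Br)[N:2]1CC#N`

`Br[C:9]#[N+:5][O-:7].C[C:3](C)=[N:2]C(F)(F)F>>C[C:3]1(C)[O:7][N:5]=[C:9](Br)[N:2]1C(F)(F)F`

The pair shown is made of two reactions of a single class: from left to right as drawn, a 1,3-dipolar cycloaddition of a nitrile oxide to an imine each time.

Both members have the same nitrile oxide on the left-hand side: bromine on C9, C9 triply bonded to N5, and N5 bonded to O7, with a formal positive charge on N5 and a formal negative charge on O7. Its partner on that side is in each case an imine, with N2 doubly bonded to C3 and two methyl groups on C3. The right-hand side of each reaction is one neutral molecule, with a five-membered ring of C3, O7, N5, C9 and N2. That ring has two bonds that the left-hand side lacks: C9-N2 and O7-C3. The triple C9-N5 bond stands there as a double bond, and N2-C3 drops to a single bond; no link between two atoms is gone, and the formal charges are gone. The one group that is changed sits on N2, an atom whose bonds change, on both sides of each reaction. In the cyanomethyl member, a methylene carbon is bonded to N2, and the cyano group on that carbon is one atom removed from N2. In the trifluoromethyl member, a carbon bearing three fluorines is bonded to N2. On the right-hand side, N2 is a ring atom and carries this group outside the ring.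

Right-hand side less left-hand side, taken between the separate, relaxed molecules of the two sides: that is either member's reaction energy; in the solvent model no structure is relaxed again: reactants and products stand as optimised in the gas phase; the reaction energies compared are electronic ones, from the single level B3LYP-D3(BJ)/def2-SVP; two reaction energies within 1.0 kcal/mol of each other are too close to call; otherwise the more negative one is named as the lower. The cyanomethyl member has a reaction energy of -47.0 kcal/mol in the gas phase, the trifluoromethyl member one of -42.9 kcal/mol; the two differ by 4.1 kcal/mol, with the cyanomethyl member the lower. In a conductor-like polarizable continuum model of toluene, -46.9 kcal/mol is computed as the reaction energy of the cyanomethyl member, -41.3 kcal/mol as that of the trifluoromethyl member; the difference comes to 5.6 kcal/mol, and the lower value belongs to the cyanomethyl member. Subtracting the cyanomethyl member's reaction energy from the trifluoromethyl member's gives the energy of a formal exchange: the trifluoromethyl member's reaction forwards, the cyanomethyl member's backwards. On going from the gas phase to the conductor-like model of toluene the reaction energy of the cyanomethyl member shifts by +0.1 kcal/mol, the one of the trifluoromethyl member by +1.6 kcal/mol; with its sign, the difference is +4.1 kcal/mol before and +5.6 kcal/mol after the change, 1.5 kcal/mol apart. From 66 reactions of this class 79 pairs were formed and counted: this change of medium shifts a reaction energy by 0.4 kcal/mol and the difference within a pair by 0.4 kcal/mol, median sizes; in eight pairs out of ten the difference changes by at most 0.8 kcal/mol; a lower member is named in the gas phase in 66 pairs; in the conductor-like model of toluene that member stays lower in 65, gives way in none, and the call is too close in 1; that count includes this pair. For one more pair from the class, the difference in the gas phase serves as the estimate in the conductor-like model of toluene, to within 0.8 kcal/mol eight times out of ten; the lower member stays the lower in 65 of 66 pairs that can be ranked; in this class one reaction energy alone shifts no more than a difference changes: 0.4 kcal/mol against 0.4 kcal/mol in the median; the accuracy of the continuum model is not what these counts test. For this pair the rule is off by 1.5 kcal/mol, a miss outside the 0.8 kcal/mol that covers eight pairs in ten; and the cyanomethyl member keeps the lower reaction energy from the gas phase to the conductor-like model of toluene.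

How often such an estimate holds was counted on some computed cases of the class; for further cases it may hold less often.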